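What could the forecaster see, and what not? It could see the two reactants, `C/[N:7]=[O+:4]/[C-:9](C)C` and `[CH2:1]=[CH2:3]`, the product `C[N:7]1[O:4][C:9](C)(C)[CH2:3][CH2:1]1`, and which bonds change. It saw no number of the calculation.

The drawn structures say this much. In the first reactant O4 stands between N7 and C9 and bears the formal positive charge. C9 bears the formal negative charge and two methyl groups, and N7 bears one methyl group. The second reactant is ethylene, C1 and C3. C9-C3 forms and C1-N7 forms. The reacting atoms N7, O4, C9, C3 and C1 make up a ring of five atoms, and the product is a single molecule with that ring.

What has to be known for a guess at the position of the saddle point? The forecaster judged the three-atom reactant to be high in energy, with its positive charge on the oxygen and a full carbanion at one terminus, though the full carbanion is probably a mistake, since resonance shares that negative charge with N7. It reasoned that the ring closure should therefore release much energy, and that the transition state should come early. How long would the two forming bonds be there? The forecaster expected both to be well beyond single-bond length. It thought that the two methyl groups on the formal carbanion carbon would hamper its approach, so it expected the nitrogen-carbon contact to be a little shorter than the carbon-carbon one. How high would the barrier be? The forecaster reasoned that so reactive a partner should need only a small climb even with an unactivated alkene, and it expected attraction between the two molecules to reduce it further.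

Now the geometry. The saddle point of the calculation shows C9-C3 at 2.43 Å and C1-N7 at 2.44 Å at the transition state. A distance alone does not tell what share of a bond is there, and that needs a definition: the charges are IAO charges and the bond orders are of Wiberg's kind, in the IAO basis, at B3LYP-D3(BJ)/def2-SVP on the data set's geometries. The calculation gives a C9-C3 bond order of 0.23 at the transition state and a C1-N7 bond order of 0.25. On how far each has come: C9-C3 stands at 24% of its change in bond order, and C1-N7 stands at 25% of its change in bond order. On the two side by side: at the transition state, C1-N7 and C9-C3 are about equally far along. The same picture carries a synchronicity of 0.97 at the transition state. For two of the bonds that give up bond order, the calculation gives a C9-O4 bond order of 1.29 at the transition state and a C3-C1 bond order of 1.73. In the drawing, N7-O4 and C3-C1 drop from double to single; C9-O4 is drawn single on both sides, but loses the partial double-bond character that it has in the reactant.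

The energies come next, and a convention must be fixed for them: what follows is electronic energy at B3LYP-D3/TZVP in the gas phase wherever nothing else is named, with each barrier counted from the separate reactants, each as the data set optimised it on its own. The RGD1 data set gives the energies, at B3LYP-D3/TZVP; ours, on the set's geometries, are the bond orders and charges, at B3LYP-D3(BJ)/def2-SVP; the set assigned the saddle point to this reaction with a trained classifier, and it reports no path followed from it at a DFT level. The calculation gives a barrier of 0.2 kcal/mol in electronic energy at B3LYP-D3/TZVP in the gas phase (above the separate reactants, each as the data set optimised it on its own). For the whole step it gives a -62.2 kcal/mol reaction energy in electronic energy at B3LYP-D3/TZVP in the gas phase (between the molecules of the two sides, each as the data set optimised it on its own). For the way back it gives a reverse barrier in electronic energy at B3LYP-D3/TZVP in the gas phase (above the product as the data set optimised it on its own) that comes to 62.4 kcal/mol.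

What became of each item? On the position of the saddle point: the blind forecast that the transition state would be early holds: this is an early transition state. On the carbon-carbon distance: the blind forecast of 2.45 Å for C9-C3 at the transition state is 0.02 Å longer than the calculated value and counts as a hit. On the carbon-nitrogen distance: the forecast of 2.35 Å for C1-N7 is 0.09 Å shorter than the calculated value and counts as a hit. On the barrier: the blind forecast of 4.0 kcal/mol for the barrier in electronic energy at B3LYP-D3/TZVP in the gas phase (above the separate reactants, each as the data set optimised it on its own) lies 3.8 kcal/mol over the calculated value.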